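How high is the barrier for this step? I turn to the drawing. `[Pd+:6]([c:3]1nnc(c(C)c1)-c1c2n(cccc2)nc1C(C)C)(<-[P:1](C1CCCCC1)(C1CCCCC1)C1CCCCC1)<-[OH:4][B-:5]([c:2]1ccc(F)cc1)(O)O>>[Pd:6](<-[OH:4][B:5](O)O)(<-[P:1](C1CCCCC1)(C1CCCCC1)C1CCCCC1)([c:3]1nnc(-c2c(C(C)C)nn3c2cccc3)c(c1)C)[c:2]1ccc(cc1)F` What happens here is a transmetalation from a bound boronate. I start at Pd6. It holds P1, O4 and C3. P1 belongs to tricyclohexylphosphine. C3 belongs to a diazine ring, and that ring carries a methyl group and a fused ring system with an isopropyl group. Now B5. It holds O4, hydroxyl groups and the fluorophenyl ring through C2. The drawing leaves it out, but C2 bridges B5 and Pd6 from the start. The bond Pd6-C2 is completed, and C2-B5 is lost. I have a calculation to set against a forecast. Both energies and geometries were computed with OrbMol v2 (a neural network potential).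

The forecaster saw a cationic palladium center held square-planar, with the boronate gripped through O4 and the ring of Pd6, O4, B5 and C2 already set up, and reasoned that little reorganization was needed. The step looked to the forecaster like a shift of the electron pair of the C2-B5 bond onto the metal as boron went trigonal. The forecaster took the start for a polarized zwitterion and counted charge neutralization as a strong driving force in the gas phase. The electron-poor diazine on C3 seemed to make Pd6 hungrier for electrons, and the fluorine seemed to take only a little from C2. Against this stood the strong phosphine donor opposite C2, which weakened the new bond, and the cyclohexyl groups, which crowded C3 and C2 once both sat side by side. The forecaster therefore settled on a modest barrier and a clearly downhill step. With that downhill step in mind, the forecaster placed the saddle point early in boron departure, with C2-B5 only partly stretched and Pd6-C2 already near its final length.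

Energy comes first. Barriers count from the first minimum, in gas-phase electronic energy, unless noted. I find a saddle point 11.6 kcal/mol above the start in electronic energy. The barrier comes from one starting conformer. For the barrier in electronic energy the forecast stood at 11.0 kcal/mol, 0.6 kcal/mol too low. I also read off a free energy barrier of 10.8 kcal/mol at 298 K (low modes treated after Grimme). The reverse direction gives a barrier of 16.1 kcal/mol in electronic energy for the way back. The step ends 4.5 kcal/mol below its start in electronic energy. The guess of -17.0 kcal/mol for the end minus the start in electronic energy turned out 12.5 kcal/mol too low. In free energy at 298 K, the end minus the start is -5.6 kcal/mol. The potential approximates ωB97M-V/def2-TZVPD.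

Then I go to the geometry. At the transition state C2 stands opposite P1, and O4 opposite C3. Pd6-C2 goes from 2.33 Å in the form it leaves to 2.17 Å at the saddle and to 2.05 Å in the form it reaches. For the forming bond at the saddle point the forecast was 2.25 Å, 0.08 Å too long. C2-B5 is 1.66 Å in the form it leaves and 2.03 Å in the transition state. For the breaking bond at the transition state the forecast came to 1.85 Å, 0.18 Å too short. I check the remaining atoms. The angle Pd6-C2-B5 is 85° in the form it leaves and 76° at the saddle. B5-O4 runs from 1.55 Å through 1.48 Å at the saddle to 1.40 Å. Pd6-P1 runs from 2.25 Å through 2.31 Å at the transition state to 2.38 Å. The angle C3-Pd6-O4 reads 166° in the transition state, against 173° in the form it leaves and 171° in the form it reaches. I stop at this step. The earlier and later steps of the cycle were not computed.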